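I begin with what the forecaster could see. It saw the structures, the bonds that change, the level and the medium. It saw no number of the calculation. I take up the same drawing. Partner A is `[OH:6][CH2:8]NO`, which bears O6, H8, H6 and C8, and partner B is `C=[C:7]=[CH2:3]`, which bears C3 and C7. H8 is bonded to C8, and H6 is bonded to O6. C8 also carries the nitrogen of the hydroxyamino group. C7 is the central carbon of partner B, and C3 is one of its ends. The bonds C7-H8 and C3-H6 form. The bonds H8-C8 and H6-O6 break. C8-O6 rises to a double bond, and C3-C7 drops to a single bond. The atoms C3, C7, H8, C8, O6 and H6 form a ring of six atoms at the transition state. The products are `C=CC` and `O=CNO`.

The forecaster reasoned that both hydrogens would move in one concerted double transfer. It reasoned that H8 would leave in a hydride-like way. It thought the group on C8 would ease that departure. It expected a strongly exothermic step. It reasoned that partner B, the substitution on C8 and the exothermicity should bring the barrier down. It expected the transfer of H8 to lead. It reasoned that H6 would leave oxygen later. It expected H8-C8 to be stretched and C3-H6 to be still long. It concluded that the transition state should be central overall.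

I turn to the energy. Energies are given in electronic energy at ωB97M-V/def2-TZVP//B3LYP-D3(BJ)/def2-SVP in the gas phase, unless something else is named, and a barrier is counted from the complex of the two partners. I start with the whole step, which comes to a -34.2 kcal/mol reaction energy in electronic energy between the minima at the two ends of the path at ωB97M-V/def2-TZVP//B3LYP-D3(BJ)/def2-SVP in the gas phase. Next comes the climb. The calculation gives a barrier of 41.5 kcal/mol in electronic energy above the complex of the two partners at ωB97M-V/def2-TZVP//B3LYP-D3(BJ)/def2-SVP in the gas phase. The blind forecast of 30.0 kcal/mol for the barrier in electronic energy above the complex of the two partners at ωB97M-V/def2-TZVP//B3LYP-D3(BJ)/def2-SVP in the gas phase came out 11.5 kcal/mol too low.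

I settle what kind of point this is. The saddle point has a single imaginary frequency of 1647i cm-1. The path runs in one stage. I ask what moves in that mode. C3-H6 makes up 38% of the stretching of the four forming and breaking bonds in the imaginary mode, and H6-O6 makes up 37% of the stretching of the four forming and breaking bonds in the imaginary mode.

I go to the geometry, one bond at a time. I take the new bond to C3. The computed path has C3-H6 at 1.10 Å at the product end of the path. The optimised structure places C3-H6 at 1.39 Å at the transition state. The forecast of 1.50 Å for C3-H6 came out 0.11 Å too long.

I take the bond that H8 leaves. The path opens with H8-C8 at 1.10 Å at the reactant end of the path. The calculation then places H8-C8 at 1.26 Å at the transition state. The forecast of 1.32 Å for H8-C8 came out 0.06 Å too long, which counts as a hit.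

I compare the two new bonds. C7-H8 at the transition state, 1.43 Å, is longer than C3-H6, 1.39 Å. One breaking bond remains, H6-O6. The path has H6-O6 at 0.97 Å at the reactant end of the path, and the saddle point brings H6-O6 at 1.20 Å at the transition state.

I switch from lengths to bond orders. Bond orders are Wiberg bond orders in the IAO basis and charges are IAO charges, at B3LYP-D3(BJ)/def2-SVP. For the two new bonds, the bond order of C7-H8 at the transition state, 0.35, is smaller than that of C3-H6, 0.42. For the two breaking bonds, the bond order of H8-C8 at the transition state, 0.57, is larger than that of H6-O6, 0.47. The forecast that the transfer of H8 would lead does not hold: these bond orders put the transfer of H6 slightly ahead. Two more bonds change their order, and the calculation assigns a C8-O6 bond order of 1.22 at the transition state and a C3-C7 bond order of 1.39.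

I check the charge between the partners. Partner A has given up 0.05 e of charge at the transition state, and partner B has taken up 0.05 e of charge at the transition state.

I finish with how far each bond has come. C7-H8 has made 37% of its change in bond order at the transition state, and C3-H6 has made 42% of its change in bond order. H8-C8 has made 39% of its change in bond order, and H6-O6 has made 43% of its change in bond order. On average the four forming and breaking bonds stand at 40% of their change in bond order. The calculation also reports a synchronicity of 0.96 at the transition state. On the look of the saddle point, the blind forecast that the transition state would be central holds: the saddle point is central.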